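Start with what sits on the reacting atoms in this drawing: `Cl[C:1]#[N+:6][N-:8]c1ccccc1.CC(C)[C:4]#[CH:7]>>CC(C)[c:4]1[c:1](Cl)[n:6][n:8](-c2ccccc2)[cH:7]1`. Take the chain in the first molecule and walk along it. C1 carries a chlorine atom and is drawn with a triple bond to N6. N6 has a formal positive charge and stands between C1 and N8, with no group of its own. N8 has a formal negative charge and carries the phenyl ring, and N6-N8 is drawn as a single bond.

Now the second molecule. C4 carries the isopropyl group, C7 carries a hydrogen atom, and C4-C7 is drawn as a triple bond. You can see from the drawing which ends meet. Two bonds form, C1-C4 and N8-C7. The drawn product has a new ring of five atoms. Look round that ring and you find the chlorine atom still on C1, the isopropyl group still on C4, the hydrogen atom still on C7 and the phenyl ring still on N8. The carbon with the chlorine atom therefore stands next to the carbon with the isopropyl group, and N6 has only ring neighbours.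

As drawn, from left to right, this step is a 1,3-dipolar cycloaddition of a nitrile imine to an alkyne.

You need two conventions for what comes next. The level is B3LYP-D3(BJ)/def2-SVP in the gas phase, the energies are given in electronic energy and a barrier is counted from the complex of the two partners, unless something else is named. The bond orders are of Wiberg's kind, in the IAO basis.

Now follow the path from the reactant end, and keep your eye on C1 and C4, and on N8 and C7. Where does the transition state lie? The transition state is reached at 21% of the stretch of the path in which the bonds change. What are the lengths and bond orders of C1-C4 and N8-C7 at that point? 21% of the way along the stretch of the path in which the bonds change, the electronic energy at B3LYP-D3(BJ)/def2-SVP in the gas phase lies 6.4 kcal/mol above the complex of the two partners; C1-C4 measures 2.37 Å (bond order 0.19), N8-C7 measures 2.52 Å (0.15). How much of the change in bond order has been made there? The two forming bonds have made 14% of their change in bond order at the transition state, on average: by that measure (under 40% early, over 60% late) it is early; where it lies on the way, in per cent of the stretch, is another measure.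

How high is the barrier, then? The calculation puts the step at a barrier that comes to 6.4 kcal/mol above the complex of the two partners, in electronic energy at B3LYP-D3(BJ)/def2-SVP in the gas phase. Beside it stands a barrier that comes to 9.4 kcal/mol above the complex of the two partners, in electronic energy at ωB97M-V/def2-TZVP//B3LYP-D3(BJ)/def2-SVP in the gas phase. The path has a single stage.

Now return to C1-C4 and N8-C7 and read their values once again. 98% of the way along the stretch of the path in which the bonds change, the electronic energy at B3LYP-D3(BJ)/def2-SVP in the gas phase lies 79.4 kcal/mol below the complex of the two partners; C1-C4 measures 1.47 Å (bond order 1.19), N8-C7 measures 1.49 Å (1.14). From the point at 98% of that stretch the energy has 29.1 kcal/mol yet to fall to the minimum at the product end of the path. The calculation finds a reaction energy of -108.5 kcal/mol between the minima at the two ends of the path, in electronic energy at B3LYP-D3(BJ)/def2-SVP in the gas phase.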